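`Fc1ccc([N:7]=[N+:8]=[N-:5])cc1.OC[C:4]#[CH:1]>>OC[c:4]1[n:5][n:8][n:7](-c2ccc(F)cc2)[cH:1]1`

`Fc1ccc([N:7]=[N+:8]=[N-:5])cc1.CCO[C:4]#[CH:1]>>CCO[c:4]1[n:5][n:8][n:7](-c2ccc(F)cc2)[cH:1]1`

As drawn, from left to right, either reaction is a 1,3-dipolar cycloaddition of an azide to an alkyne.

The single change between the two structures is the group on C4: the hydroxymethyl member carries a hydroxymethyl group there, and the ethoxy member an ethoxy group. In the hydroxymethyl member a carbon is bonded to C4, and that carbon bears the hydroxyl group. In the ethoxy member an oxygen is bonded directly to C4, and that oxygen bears the ethyl group. The azide partner is the same in both reactions: a chain of three nitrogens, N7, N8 and N5, with N7 attached to a benzene ring that has a fluorine para to the azide. N8 carries a formal positive charge and N5 a formal negative charge. Each alkyne is terminal: a triple bond joins C1, which holds a hydrogen, to C4. In both members two bonds form, N7-C1 and N5-C4, and no bond breaks, with no atom leaving either molecule. The changed group therefore sits directly on an atom that gains a bond. Each product is a triazole, a five-membered ring made up of C4, N5, N8, N7 and C1. In that ring the changed group stands on C4 beside N5, the fluorophenyl ring stands on N7, and C1 keeps its hydrogen.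

For either member a barrier is the height above the separated molecules; all barriers here come from one level, B3LYP-D3(BJ)/def2-SVP, in the gas phase; both kinds of energy are computed on one set of geometries, optimised at B3LYP-D3(BJ)/def2-SVP, with the harmonic frequencies from there; which barrier is the lower is said only for gaps over 1.0 kcal/mol; for the free energies every molecule counts as an ideal gas at 1 atm and 298.15 K; at the saddle point the two molecules move as one: of two molecules' translation and rotation only one molecule's is left, and the free energy counts that loss where the electronic energy does not.

The hydroxymethyl member's barrier stands at 12.0 kcal/mol and the ethoxy member's at 15.6 kcal/mol in electronic energy: the two lie 3.6 kcal/mol apart, and the hydroxymethyl member has the lower barrier.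

In free energy the barrier is 24.6 kcal/mol for the hydroxymethyl member and 27.9 kcal/mol for the ethoxy member; the gap is 3.3 kcal/mol, and the lower barrier is the hydroxymethyl member's.

With the change of the kind of energy the hydroxymethyl member's barrier moves by +12.6 kcal/mol and the ethoxy member's by +12.3 kcal/mol; with its sign, as the ethoxy member's barrier less the hydroxymethyl member's, the gap reads +3.6 kcal/mol and then +3.3 kcal/mol: a move of 0.3 kcal/mol.

For the 420 pairs counted in this class, which 327 reactions make up, a barrier's move has a median size of 12.5 kcal/mol, a gap's move one of 0.5 kcal/mol, and eight of ten gaps move by no more than 1.0 kcal/mol; of the 226 pairs whose gap is called in electronic energy, the order in free energy is the same in 165, the reverse in 3 and too close to call in 58; this pair is among those counted.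

As for a further pair of this class, the estimate of the gap in free energy is the gap in electronic energy, to within 1.0 kcal/mol in eight cases of ten; the barriers themselves move at least twice as far: 12.5 kcal/mol in the median against 0.5 kcal/mol; how true the harmonic treatment is lies outside these numbers.

Here the gap moves by 0.3 kcal/mol, which is within the allowance of 1.0 kcal/mol; the hydroxymethyl member has the lower barrier in electronic energy and in free energy alike: the order holds.

How often such an estimate holds was counted on some computed cases of the class; for further cases it may hold less often.

Outside that comparison, on the same geometries, the more reliable ωB97M-V/def2-TZVP gives electronic barriers of 18.6 kcal/mol for the hydroxymethyl member and 22.6 kcal/mol for the ethoxy member.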